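We start with the step as it goes up on the board: `[H]/N=C/[NH:7][CH2:3][NH:9][CH:8]=O>>[NH:9]=[CH2:3].[H]/N=C/[NH:7][CH:8]=O`. The forecaster thought of a formyl transfer between two nitrogens. It reasoned that N7 should attack the formyl carbon C8 and that N9 should let go of it.

Let us read the drawing slowly before we follow that thought any further. On the left stands one open chain. The amidine carbon carries the imine nitrogen on one side and N7 on the other. N7 is joined to the methylene carbon C3, C3 is joined to N9, and N9 carries the formyl carbon C8. On the right the chain has come apart into two molecules. N7-C8 forms, N9-C8 breaks and C3-N7 breaks, while C3-N9 rises to a double bond. Count around the chain: N7, C3, N9 and C8 are four atoms, so the new N7-C8 bond closes a ring of four. We want three things from the board: the height of the pass, the two distances at C8, and the place of the saddle point between the two ends.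

The forecaster reasoned that all of this would happen in one concerted event. The forecaster judged that a four-centre geometry should be costly because the attacking nitrogen, the carbonyl carbon and the leaving nitrogen would be kept from the comfortable attack and departure of an ordinary acyl substitution. The forecaster argued that a neutral amide nitrogen should be a poor leaving group. It reasoned that expelling a small imine would leave the products above the reactant. The forecaster thought that N7 would be a decent nucleophile and that C8 would be electrophilic. It expected N7-C8 to be rather short already at the transition state. The forecaster expected N9-C8 to be stretched there but still present. It reasoned, mistakenly, that the developing double bond between N9 and C3 would push electron density into the leaving group, when that bond in fact draws on the electrons of the leaving nitrogen N9. A central transition state would then be expected, with both partial bonds of like length.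

Now we turn to the optimised structures, and we take the forming bond. The path ends with an N7-C8 distance of 1.38 Å at the product end of the path, and the saddle point has an N7-C8 distance of 1.67 Å at the transition state. The forecast of 1.75 Å for N7-C8 was 0.08 Å too long, which counts as a hit.

Next comes the leaving nitrogen. Here we write down an N9-C8 distance of 1.37 Å at the reactant end of the path, and beside it an N9-C8 distance of 1.69 Å at the transition state. The forecast of 1.80 Å for N9-C8 was 0.11 Å too long, which counts as a hit. N7-C8 at the transition state, 1.67 Å, and N9-C8, 1.69 Å, are about the same. For the bond to the methylene carbon we write down a C3-N7 distance of 1.44 Å at the reactant end of the path and a C3-N7 distance of 1.99 Å at the transition state. N9-C8 at the transition state, 1.69 Å, is shorter than C3-N7, 1.99 Å.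

Now the height of the pass. We fix our terms on the board: the level is ωB97M-V/def2-TZVP//B3LYP-D3(BJ)/def2-SVP in the gas phase and the energies are given in electronic energy, unless something else is named; a barrier is counted from the minimum at the reactant end of the path. The barrier in electronic energy above the minimum at the reactant end of the path in the gas phase, always with the saddle point and the minima on both sides as optimised at B3LYP-D3(BJ)/def2-SVP, comes to 69.4 kcal/mol at B3LYP-D3(BJ)/def2-SVP, 71.4 kcal/mol at M06-2X/def2-TZVP and 70.4 kcal/mol at ωB97M-V/def2-TZVP. The blind forecast of 39.0 kcal/mol for the barrier in electronic energy above the minimum at the reactant end of the path at ωB97M-V/def2-TZVP//B3LYP-D3(BJ)/def2-SVP in the gas phase was 31.4 kcal/mol too low. Beside that climb we write a reaction energy of 16.9 kcal/mol in electronic energy between the minima at the two ends of the path at ωB97M-V/def2-TZVP//B3LYP-D3(BJ)/def2-SVP in the gas phase.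

That leaves the place of the saddle point on the path, and for this we need one more convention: charges are IAO charges and bond orders are Wiberg bond orders in the IAO basis, at B3LYP-D3(BJ)/def2-SVP. The saddle point carries a bond order of 0.67 for N7-C8 at the transition state, a bond order of 0.63 for N9-C8 and a bond order of 0.42 for C3-N7. Next on the board goes a bond order of 1.42 for C3-N9. The bond order of N9-C8 at the transition state, 0.63, is larger than that of C3-N7, 0.42. Let us turn these values into progress, bond by bond. N7-C8 stands at 58% of its change in bond order at the transition state. N9-C8 stands at 49% of its change in bond order. C3-N7 stands at 58% of its change in bond order. C3-N7 and N7-C8 are about equally far along at the transition state, and along the path N7-C8 and C3-N7 change together. Following the whole path from end to end, we note that along the path the bonds change in one stage. On average the three forming and breaking bonds stand at 55% of their change in bond order at the transition state. The blind forecast that the transition state would be central holds: the saddle point is central.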